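The bonds that have to be made and broken carry their labels in the reaction `C[c:1]1[n:5][n:4](-c2cccc(C3OCCO3)c2)[c:7](=O)[o:2]1>>C[C:1]#[N+:5][N-:4]c1cccc(C2OCCO2)c1.O=[C:7]=[O:2]`. The step drawn here, read from left to right, is a loss of carbon dioxide from a 1,3,4-oxadiazol-2(3H)-one to a nitrile imine. The reactant `C[c:1]1[n:5][n:4](-c2cccc(C3OCCO3)c2)[c:7](=O)[o:2]1` holds a five-membered ring: C1 is bonded to N5, N5 to N4, N4 to C7, C7 to O2 and O2 back to C1. Beyond the ring, C1 bears a methyl group, C7 bears a carbonyl oxygen that has no label, and N4 bears a benzene ring. That benzene ring carries, meta to N4, a cyclic acetal: a further five-membered ring with two oxygen atoms, attached through the carbon that stands between them. The benzene ring and the acetal are drawn identically on both sides of the arrow. Two bonds break, C1-O2 and N4-C7. Both lie in the five-membered ring of the reactant, so this ring opens and its atoms divide between two molecules. Every other change lies between atoms that are already bonded in the reactant: no pair of atoms becomes bonded that was apart. C7-O2 rises to a double bond. C1-N5, a ring bond of the reactant, rises to a triple bond. C7 with O2 and the carbonyl oxygen makes up `O=C=O`, with two double bonds at one carbon. The remainder is the open chain `C[C:1]#[N+:5][N-:4]c1cccc(C2OCCO2)c1`: C1 now bears the methyl group and the triple bond, N5 stands between C1 and N4 with a formal positive charge, and N4 bears the benzene ring and a formal negative charge. B3LYP-D3(BJ)/def2-SVP, gas phase, for energies, geometries and harmonic frequencies alike; in this class one molecule passes through the saddle point, and both barriers count from the reactant at its lowest located minimum. Added here is the change in zero-point energy, the energy that a molecule's vibrations keep even at absolute zero. This reaction's barrier: 53.8 kcal/mol in electronic energy, 50.3 kcal/mol with zero-point energy; the correction is -3.5 kcal/mol. Four in five of 83 counted reactions of the class show a correction from -3.6 kcal/mol to -3.0 kcal/mol, median -3.3 kcal/mol. For a further reaction of the class: its electronic barrier less 3.3 kcal/mol, margin 0.3 kcal/mol: enough in at least four of five counted reactions. 53.8 kcal/mol less 3.3 kcal/mol leaves 50.5 kcal/mol; computed: 50.3 kcal/mol; the gap, 0.2 kcal/mol, lies inside the margin.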